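We start at the board with the drawing alone: `O=[N+]([O-])c1cccc([C@H:1]2[CH:4]=[CH:5][CH2:9][S@@:8](=O)[O:3]2)c1>>O=[N+]([O-])c1cccc(/[CH:1]=[CH:4]\[CH:5]=[CH2:9])c1.O=[S:8]=[O:3]`. The forecaster pictured six electrons moving in a cycle as the ring came apart. The step drawn here, read from left to right, is a retro-hetero-Diels-Alder loss of sulfur dioxide from a sultine to a diene.

Let us read the drawing slowly, because everything we say for a while comes from it. The left side has a six-membered ring made of C1, C4, C5, C9, S8 and O3. C1 carries the aryl ring with its nitro group in the meta position, and C9 is the methylene group next to sulfur. S8 holds a further oxygen outside the ring. The right side shows two molecules: a diene running C1, C4, C5, C9 with the aryl ring still on C1, and sulfur dioxide, made of S8, O3 and that further oxygen. Two bonds break, C9-S8 and C1-O3. In the drawn product C5-C4 drops to a single bond, while C4-C1 and C9-C5 rise to double bonds, and O3-S8 rises to a double bond.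

Now we follow the forecaster through those two breaking bonds. The forecaster judged that they would differ in nature. The forecaster judged C1-O3 to be the weaker link of the ring since the aryl ring could delocalise whatever radical or charge character gathered at C1. The forecaster expected both bonds to be clearly stretched at the transition state. The forecaster reasoned that an easily broken carbon-oxygen bond and the loss of a small stable molecule would keep the barrier moderate. The forecaster assumed a mildly uphill change in electronic energy. It concluded that such a step would have a central transition state.

Now we turn to the calculation and take its results one at a time. Here is our convention: barriers are counted from the minimum at the reactant end of the path; unless something else is named they are given in electronic energy, in the gas phase, at ωB97M-V/def2-TZVP//B3LYP-D3(BJ)/def2-SVP. The transition state computed for this step is the exo one. How high is the climb out of the sultine? The calculation arrives at a 24.7 kcal/mol barrier in electronic energy above the minimum at the reactant end of the path at ωB97M-V/def2-TZVP//B3LYP-D3(BJ)/def2-SVP in the gas phase. The blind forecast of 29.0 kcal/mol for the barrier in electronic energy above the minimum at the reactant end of the path at ωB97M-V/def2-TZVP//B3LYP-D3(BJ)/def2-SVP in the gas phase came out 4.3 kcal/mol too high.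

How long are the breaking bonds at the saddle point? We begin with the carbon-sulfur bond. The optimised structures have a C9-S8 distance of 1.89 Å at the reactant end of the path and a C9-S8 distance of 2.27 Å at the transition state. The forecast of 2.30 Å for C9-S8 came out 0.03 Å too long, which counts as a hit.

We move across the ring to the carbon-oxygen bond. Here the optimised structures have a C1-O3 distance of 1.45 Å at the reactant end of the path and a C1-O3 distance of 1.99 Å at the transition state. The forecast of 2.15 Å for C1-O3 came out 0.16 Å too long.

Lengths are one measure, and we can also ask about the electrons. For this we need one more convention: bond orders are Wiberg bond orders in the IAO basis and charges are IAO charges, at B3LYP-D3(BJ)/def2-SVP. We go back to the two breaking bonds, where the bond order of C1-O3 at the transition state, 0.38, is smaller than that of C9-S8, 0.44. Along the carbon chain we write up a C9-C5 bond order of 1.37 at the transition state, a C4-C1 bond order of 1.33 and a C5-C4 bond order of 1.49. The sulfur-oxygen link in the ring stands at an O3-S8 bond order of 1.10.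

What happens to the charges on the departing unit? On oxygen we note a charge of -0.57 e on O3 at the reactant end of the path and a charge of -0.69 e on O3 at the transition state. On sulfur we note a charge of 1.24 e on S8 at the reactant end of the path and a charge of 1.26 e on S8 at the transition state.

How far along are the two breaking bonds? C9-S8 stands at 50% of its change in bond order, and C1-O3 stands at 59% of its change in bond order. The two breaking bonds have made 54% of their change in bond order on average. The blind forecast that the transition state would be central holds: this is a central transition state.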